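How high a climb lies between these two isomers: `CCC(=O)c1cccc[c:7]1[O:4][C:8](C)=[S:6]>>CCC(=O)c1cccc[c:7]1[S:6][C:8](C)=[O:4]`?

The step drawn here, read from left to right, is a 1,3 shift of an aryl group from oxygen to sulfur in O-aryl thiono compounds.

Start with the left-hand structure. The ring carbon C7 is bonded to O4, and O4 is bonded to C8, which carries a methyl group and a double bond to S6. The ring atom next to C7 bears the ketone side chain, an ethyl ketone. On the right, C7 is bonded to S6, and C8 is now a carbonyl carbon with O4 as its oxygen. C7-S6 forms and C7-O4 breaks. O4-C8 rises to a double bond and C8-S6 drops to a single bond. The methyl group on C8 and the ketone side chain stay as drawn.

That leaves several open questions. How far apart do the two heteroatoms hold C7 at the saddle point? How much of each bond change has happened there? Which atom of the three gives up electrons?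

Begin with distances. The bond being broken starts with C7-O4 at 1.38 Å at the reactant end of the path, and the bond being made ends with C7-S6 at 1.78 Å at the product end of the path. The saddle point has lengths of 2.20 Å for C7-S6 and 1.80 Å for C7-O4 at the transition state.

Charges are IAO charges and bond orders are Wiberg bond orders in the IAO basis, at B3LYP-D3(BJ)/def2-SVP. In the optimised structure, C7-S6 stands at 59% of its change in bond order at the transition state, and C7-O4 stands at 50% of its change in bond order. Taking the pair as one, the two forming and breaking bonds have made 55% of their change in bond order on average, with a synchronicity of 0.92 at the transition state. Around C8, the calculation has O4-C8 with a bond order of 1.47 at the transition state and C8-S6 with a bond order of 1.37. This is a central transition state, and along the path the bonds change in one stage.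

Now the electrons. The sulfur carries a charge of -0.16 e on S6 at the reactant end of the path, then a charge of 0.03 e on S6 at the transition state. The oxygen carries a charge of -0.26 e on O4 at the reactant end of the path, then a charge of -0.33 e on O4 at the transition state. The ring carbon carries a charge of 0.22 e on C7 at the reactant end of the path, then a charge of 0.17 e on C7 at the transition state.

That brings us back to the opening question, the height of the climb. The level is M06-2X/def2-TZVP//B3LYP-D3(BJ)/def2-SVP in the gas phase, the energies are given in electronic energy and a barrier is counted from the reactant at its lowest located minimum, unless something else is named. For this rearrangement the calculation gives a barrier of 43.5 kcal/mol above the reactant at its lowest located minimum, in electronic energy at M06-2X/def2-TZVP//B3LYP-D3(BJ)/def2-SVP in the gas phase. The step ends with a -10.5 kcal/mol reaction energy between the reactant and the product, each at its lowest located minimum, in electronic energy at M06-2X/def2-TZVP//B3LYP-D3(BJ)/def2-SVP in the gas phase.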